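What can be read off the drawings alone? The first reactant is the same in both members, `[H]/N=[CH:1]/[C:6](=C)C`: the imine carbon C1 is bonded to C6, and C6 carries a methyl group and a terminal methylene group. The second reactant is `N[OH:7]` in the amino member and `O[OH:7]` in the hydroxy member. In each, O7 carries H7. The one group that varies sits directly on O7, an atom that gives up one bond and takes on another. The labelled reaction of the amino member is `[H]/N=[CH:1]/[C:6](=C)C.N[OH:7]>>C=[CH:6]C.[H]/N=[CH:1]/[O:7]N`. C6-H7 forms and C1-O7 forms, while O7-H7 breaks and C6-C1 breaks. The four reacting atoms make a ring of four at the transition state.

What would one say about the barriers from this alone? The forecaster reasoned that two properties of the small reagent should count: how readily O7 gives electron density to C1, and how easily O7 lets go of H7. It reasoned that the neighbouring nitrogen would make O7 the better nucleophile, but that it would also make O7-H7 less willing to release its hydrogen. The forecaster thought that the neighbouring oxygen would do the opposite and leave O7-H7 more acidic. The forecaster judged the transfer of H7 to carbon to be the most demanding motion in the ring, so it expected acidity to outweigh nucleophilicity. The hydroxy member should then have the lower barrier.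

A barrier means nothing until its convention is fixed: barriers are counted from the separate reactants, each as the data set optimised it on its own; unless something else is named they are given in electronic energy, in the gas phase, at B3LYP-D3/TZVP. The energies are the RGD1 data set's own, at B3LYP-D3/TZVP; the set assigned each saddle point to its reaction with a trained classifier and reports no path followed from any of them at a DFT level; bond orders and charges are ours, at B3LYP-D3(BJ)/def2-SVP on the data set's geometries. On which member stands where: the blind forecast that the hydroxy member would have the lower barrier holds: the barrier in electronic energy at B3LYP-D3/TZVP in the gas phase (above the separate reactants, each as the data set optimised it on its own) for the amino member, 76.8 kcal/mol, is higher than that for the hydroxy member, 74.3 kcal/mol. For the two side by side, the barrier in electronic energy at B3LYP-D3/TZVP in the gas phase (above the separate reactants, each as the data set optimised it on its own) of the hydroxy member lies 2.5 kcal/mol below that of the amino member. As to the size of that gap, the blind forecast of 3.0 kcal/mol for the gap by which the hydroxy member would lie below the other, both barriers taken in electronic energy at B3LYP-D3/TZVP in the gas phase (above the separate reactants, each as the data set optimised it on its own), came out 0.5 kcal/mol too large, which counts as a hit.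

What do the two saddle points look like? The varied group stands on O7. The bond to ask about next is O7-H7, and the optimised structures say that O7-H7 at the transition state of the hydroxy member, 1.30 Å, is longer than that bond at the transition state of the amino member, 1.24 Å. A length alone does not tell how much of a bond remains, and for that one must know that the bond orders are of Wiberg's kind, in the IAO basis, at B3LYP-D3(BJ)/def2-SVP on the data set's geometries. On that scale O7-H7 has made 55% of its change in bond order at the transition state of the amino member, and O7-H7 has made 60% of its change in bond order at the transition state of the hydroxy member. Where does H7 stand toward its new partner? In the computed geometries C6-H7 at the transition state of the hydroxy member, 1.32 Å, is shorter than that bond at the transition state of the amino member, 1.36 Å. For the carbon-carbon bond that breaks, C6-C1 at the transition state of the hydroxy member, 1.88 Å, is shorter than that bond at the transition state of the amino member, 1.93 Å. What is left unchanged by the swap? Here the two members are about the same in the C1-O7 distance, the share of its change in bond order that C6-H7 has made, the share of its change in bond order that C1-O7 has made and the share of its change in bond order that C6-C1 has made, all at the transition state. How evenly do the bonds change within each member? In the one, at the transition state of the amino member, C1-O7, O7-H7 and C6-C1 are about equally far along; in the other, C1-O7 and C6-C1 are about equally far along at the transition state of the hydroxy member. On the position of the saddle point, the transition state is central in both members. What of the two product sides? The last comparison is this: the reaction energy in electronic energy at B3LYP-D3/TZVP in the gas phase (between the molecules of the two sides, each as the data set optimised it on its own) for the hydroxy member, -0.8 kcal/mol, is lower than that for the amino member, 3.7 kcal/mol.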